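The structures come first: `CC(C)[C:9]#[N+:4][CH-:7][C:5](C#N)=[CH2:8]>>CC(C)[C:9]1=[N:4][CH:7]=[C:5](C#N)[CH2:8]1`. Start on the left, at the atoms that will react. C9 carries an isopropyl group and is drawn with a triple bond to N4, which bears the positive charge. N4 is joined to C7, a carbon with one hydrogen and the negative charge. C7 is joined to C5, which carries a cyano group and a double bond to C8, a plain methylene end. The chain therefore runs C9, N4, C7, C5, C8, with the isopropyl group at one end, the methylene at the other, and the cyano group on the carbon next to that methylene.

The drawn product has a five-membered ring and no formal charges. To get there, C9-C8 forms, closing the chain on itself. C5-C8 drops to a single bond and C7-C5 rises to a double bond, while C9-N4 is drawn double on the right where it was triple on the left. The step drawn here, read from left to right, is a 1,5-electrocyclisation of a C-vinyl nitrile ylide.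

How high is the climb to this saddle point? From which starting point is it counted, and how does it read at other levels on the same structures?

What follows is electronic energy at ωB97M-V/def2-TZVP on geometries from B3LYP-D3(BJ)/def2-SVP in the gas phase, with each barrier counted from the reactant at its lowest located minimum, wherever nothing else is named. The step has a barrier that comes to 9.4 kcal/mol in electronic energy above the reactant at its lowest located minimum at ωB97M-V/def2-TZVP//B3LYP-D3(BJ)/def2-SVP in the gas phase.

Now the starting point. One molecule takes part, so there are no separated partners to count from. The minimum at the reactant end of the path is a starting point of its own. Counted that way, the step has a barrier that comes to 9.0 kcal/mol in electronic energy above the minimum at the reactant end of the path at ωB97M-V/def2-TZVP//B3LYP-D3(BJ)/def2-SVP in the gas phase.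

Next comes the level of theory. Level after level on the same structures (the saddle point and the minima on both sides, from B3LYP-D3(BJ)/def2-SVP), the barrier in electronic energy above the reactant at its lowest located minimum in the gas phase reads 12.8 kcal/mol at B3LYP-D3(BJ)/def2-SVP, 11.7 kcal/mol at M06-2X/6-311+G(d,p), 12.0 kcal/mol at M06-2X/6-31G(d) and 9.4 kcal/mol at ωB97M-V/def2-TZVP. Two of those values can also be held against the level that supplied the geometries. Set against B3LYP-D3(BJ)/def2-SVP, M06-2X/6-311+G(d,p)//B3LYP-D3(BJ)/def2-SVP lowers the barrier, counted from the reactant at its lowest located minimum, by 1.1 kcal/mol; both barriers are in electronic energy in the gas phase. Next, set against B3LYP-D3(BJ)/def2-SVP, M06-2X/6-31G(d)//B3LYP-D3(BJ)/def2-SVP moves the barrier, counted from the reactant at its lowest located minimum, by 0.8 kcal/mol: the two values count as about the same; both barriers are in electronic energy in the gas phase.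

Now to where the step leads. The step ends with a reaction energy that comes to -52.3 kcal/mol in electronic energy between the minima at the two ends of the path at ωB97M-V/def2-TZVP//B3LYP-D3(BJ)/def2-SVP in the gas phase. The geometry's own level returns a reaction energy that comes to -44.0 kcal/mol in electronic energy between the minima at the two ends of the path at B3LYP-D3(BJ)/def2-SVP in the gas phase.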